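`CN(C)[CH2:5][CH:4]=O`

What does the group on C5 do to the barrier when dihydrogen leaves `CN(C)[CH2:5][CH:4]=O` and `O=[CH:4][CH2:5]CO`? In both aldehydes C5 carries H5 and is bonded to the formyl carbon C4, which carries H4. H5-H4 forms, C5-H5 and C4-H4 break, and C5-C4 rises to a double bond, with the reacting atoms in a ring of four atoms at the transition state. The one change sits on C5, an atom that gives up a hydrogen: the dimethylamino member has nitrogen bonded directly to C5, and the hydroxymethyl member has a saturated carbon there, bearing the hydroxyl group.

The forecaster reasoned that the nitrogen lone pair would feed electron density into the emerging pi system of C5-C4. The forecaster argued that a polarised transition state would put positive character on C5 and spread it onto nitrogen. The forecaster thought that the hydroxymethyl group would offer no conjugation to the new double bond and only a mild inductive pull. The forecaster concluded that the dimethylamino member would have the clearly lower barrier, and it guessed a figure for the gap.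

Barriers are counted from the minimum at the reactant end of the path; unless something else is named they are given in electronic energy, in the gas phase, at ωB97M-V/def2-TZVP//B3LYP-D3(BJ)/def2-SVP. The blind forecast that the dimethylamino member would have the lower barrier holds: the barrier in electronic energy above the minimum at the reactant end of the path at ωB97M-V/def2-TZVP//B3LYP-D3(BJ)/def2-SVP in the gas phase for the dimethylamino member, 82.7 kcal/mol, is lower than that for the hydroxymethyl member, 84.5 kcal/mol. Now the size of the gap. The blind forecast of 6.0 kcal/mol for the gap by which the dimethylamino member would lie below the other, both barriers taken in electronic energy above the minimum at the reactant end of the path at ωB97M-V/def2-TZVP//B3LYP-D3(BJ)/def2-SVP in the gas phase, came out 4.2 kcal/mol too large. In the calculation, the barrier in electronic energy above the minimum at the reactant end of the path at ωB97M-V/def2-TZVP//B3LYP-D3(BJ)/def2-SVP in the gas phase of the dimethylamino member lies 1.8 kcal/mol below that of the hydroxymethyl member.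

The transition states come next, bond by bond. By bond order is meant the Wiberg bond order in the IAO basis, at B3LYP-D3(BJ)/def2-SVP. The group stands on C5. The bond to ask about is C5-H5. The share of its change in bond order that C5-H5 has made at the transition state of the dimethylamino member, 84%, is larger than that at the transition state of the hydroxymethyl member, 78%. The bond at the formyl end is C4-H4. The share of its change in bond order that C4-H4 has made at the transition state of the dimethylamino member, 43%, is larger than that at the transition state of the hydroxymethyl member, 36%.

Each transition state can also be read on its own. C5-H5 is further along than C4-H4 at the transition state of the dimethylamino member, and C5-H5 is further along than H5-H4 at the transition state of the dimethylamino member. At the transition state of the dimethylamino member, H5-H4 is less advanced than C4-H4. Now the hydroxymethyl member. At the transition state of the hydroxymethyl member, C5-H5 is further along than C4-H4, and at the transition state of the hydroxymethyl member, C5-H5 is further along than H5-H4.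

H5-H4 is the one bond that forms. The two members are about the same in the mean share of their change in bond order that the three forming and breaking bonds have made, the share of its change in bond order that H5-H4 has made and the synchronicity, all at the transition state. The transition state is central in both members.

Where does each step end? The reaction energy in electronic energy between the minima at the two ends of the path at ωB97M-V/def2-TZVP//B3LYP-D3(BJ)/def2-SVP in the gas phase for the dimethylamino member, 37.1 kcal/mol, is higher than that for the hydroxymethyl member, 34.9 kcal/mol.

The geometries carry energies of their own. The calculation comes to a barrier of 78.9 kcal/mol in electronic energy above the minimum at the reactant end of the path at B3LYP-D3(BJ)/def2-SVP in the gas phase for the dimethylamino member. Beside it stands a barrier of 81.2 kcal/mol in electronic energy above the minimum at the reactant end of the path at B3LYP-D3(BJ)/def2-SVP in the gas phase for the hydroxymethyl member.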